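In `CC(C)/[C:7](C)=[N:8]/[CH2:3][O:6]C>>CC(C)[C:7](C)([N:8]=[CH2:3])[O:6]C`, C7-O6 has to be made and C3-O6 has to be broken. What is called its class here: steps of two public data sets, computed anew, whose bonds form, break and change in order between the same elements and in the same pattern as this one's.

What is the starting molecule? It is a neutral, open-chain imine with no ring and no formal charge. Its carbon-nitrogen double bond joins C7 to N8. C7 carries a methyl group and an isopropyl group, and it has no hydrogen. N8 has no hydrogen either, and its one further neighbour is C3. C3 is a methylene carbon with two hydrogens, and it stands between N8 and O6. O6 is the oxygen of a methoxy group, bonded to C3 on one side and to its methyl group on the other. The imine nitrogen therefore bears a methoxymethyl group.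

Which atoms take part? There are four: C7, N8, C3 and O6. They are joined in a chain with O6 at one end and C7 at the other, and the new bond links these two ends. At the saddle point the four reacting atoms form a ring of four atoms.

What becomes of the two bonds that are neither made nor broken? C7-N8 drops to a single bond, and C3-N8 rises to a double bond. The isopropyl group, the methyl group on C7 and the methyl group on O6 keep their bonds, and no bond to hydrogen changes.

What is new in the product? The methoxy group is now bonded to C7, which bears four different groups: methyl, isopropyl, methoxy and N8. C3 is now a terminal methylene, double-bonded to N8.

Electronic energies in the gas phase, barriers from the minimum at the reactant end of the path; both levels on geometries from B3LYP-D3(BJ)/def2-SVP. -4.5 kcal/mol: by so much this step's barrier moves from M06-2X/def2-TZVP, 68.7 kcal/mol, to ωB97M-V/def2-TZVP, 64.2 kcal/mol. Eight of ten of the 72 steps of its class computed alike show a move between -4.5 kcal/mol and -2.5 kcal/mol, with a median of -3.7 kcal/mol: this step lies at the lower edge of that span. In eight of ten or more of these steps the class's median, added to the barrier at M06-2X/def2-TZVP, gave the barrier at ωB97M-V/def2-TZVP to within 1.2 kcal/mol: on a next step of the class computed alike allow for that much. For this step the sum is 65.0 kcal/mol and the barrier at ωB97M-V/def2-TZVP 64.2 kcal/mol: 0.8 kcal/mol apart, within the allowance; without the median added the miss is 4.5 kcal/mol; this step is one of the 72 steps counted.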